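Two bonds have to break in `C[C:1]1(C)[CH2:6][N:8](c2ccc([N+](=O)[O-])cc2)[C:2]1=O>>C[C:1](C)=[CH2:6].O=[N+]([O-])c1ccc([N:8]=[C:2]=O)cc1`: C1-C2 and C6-N8. C1-C6 rises to a double bond in the alkene, and N8-C2 rises to a double bond in the isocyanate.

As drawn, from left to right, this step is a [2+2] cycloreversion of a beta-lactam to an alkene and an isocyanate.

The reactant is a four-membered ring. Going round it: C1 carries two methyl groups, C6 is the methylene, N8 carries the nitrophenyl group, and C2 is the carbonyl carbon. C1 is bonded to C6 and C2, and N8 to C6 and C2, so the two breaking bonds share no atom. As drawn, the alkene keeps C1 and C6 with both methyl groups, and the isocyanate keeps N8 and C2 with the nitrophenyl group.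

Open questions for me. Does the ring open in one go, or is there an intermediate with only one of the two bonds cut? Which bond has moved further by the saddle point? What happens to the charge at the two ends of C6-N8? How high is the climb, and where does the step end?

On the first, the path has a single stage. The optimised reactant has a C1-C2 distance of 1.54 Å at the reactant end of the path and a C6-N8 distance of 1.47 Å. The saddle point has C1-C2 at 1.89 Å and C6-N8 at 2.26 Å at the transition state.

To judge the extent of change, note that the bond orders are of Wiberg's kind, in the IAO basis and the charges are IAO charges, at B3LYP-D3(BJ)/def2-SVP. Here the bond order of C1-C2 at the transition state, 0.45, is larger than that of C6-N8, 0.19. The other two ring bonds show a C1-C6 bond order of 1.36 at the transition state and an N8-C2 bond order of 1.47. In terms of progress, C1-C2 stands at 50% of its change in bond order, and C6-N8 stands at 80% of its change in bond order. As for the sequence, along the path C1-C2 lags behind C6-N8.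

Where does the saddle point lie between reactant and products? The transition state is late, and on average the two breaking bonds stand at 65% of their change in bond order at the transition state.

Now the charges at the two ends of the opening bond. N8 has a charge of -0.16 e on N8 at the reactant end of the path, against a charge of -0.40 e on N8 at the transition state. C6 has a charge of -0.14 e on C6 at the reactant end of the path, against a charge of -0.08 e on C6 at the transition state.

Then the height of the climb. The level is ωB97M-V/def2-TZVP//B3LYP-D3(BJ)/def2-SVP in the gas phase, the energies are given in electronic energy and a barrier is counted from the reactant at its lowest located minimum, unless something else is named. The calculation gives a barrier of 59.7 kcal/mol above the reactant at its lowest located minimum, in electronic energy at ωB97M-V/def2-TZVP//B3LYP-D3(BJ)/def2-SVP in the gas phase. The end of the step comes as a reaction energy that comes to 20.6 kcal/mol between the separate, relaxed molecules of the two sides, in electronic energy at ωB97M-V/def2-TZVP//B3LYP-D3(BJ)/def2-SVP in the gas phase.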